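Which double bond of the allyl maleimide does the azide add across, and which way round?

Let us lay out the fork and keep the structures in front of us. Every path starts from the same two molecules: the azide `COC(=O)[N:3]=[N+:2]=[N-:5]` and the partner `O=C1C=CC(=O)N1C[CH:8]=[CH2:7]`. In the azide, N3 carries the ester group, N2 is the middle atom of the chain and N5 is its bare end. The partner offers two carbon-carbon double bonds. One is C7-C8 in the allyl arm, with C7 as the methylene end. The other lies inside the five-membered ring, between the two carbons next to the carbonyl groups. Labelled for that bond, the same molecule is `C=CCN1C(=O)[CH:6]=[CH:4]C1=O`, and the bond is C6-C4.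

That gives three paths. On path 1, N3-C7 forms and N5-C8 forms: `COC(=O)[N:3]=[N+:2]=[N-:5].O=C1C=CC(=O)N1C[CH:8]=[CH2:7]>>COC(=O)[N:3]1[N:2]=[N:5][C@H:8](CN2C(=O)C=CC2=O)[CH2:7]1`. Path 2 uses the same double bond with the azide turned round: N3-C8 forms and N5-C7 forms, giving `COC(=O)[N:3]1[N:2]=[N:5][CH2:7][C@H:8]1CN1C(=O)C=CC1=O`. Path 3 leaves the allyl arm as drawn and goes to the ring double bond: N3-C6 forms and N5-C4 forms, giving `C=CCN1C(=O)[C@@H]2[C@@H](N=NN2C(=O)OC)C1=O`.

One convention for all that comes: the charges are IAO charges and the bond orders are of Wiberg's kind, in the IAO basis, at B3LYP-D3(BJ)/def2-SVP. Each product holds a new five-membered ring. N3-N2 drops to a single bond on all three paths, C7-C8 drops to a single bond on path 1 and path 2, and C6-C4 drops to a single bond on path 3.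

Three questions are open. What do the forming bonds look like at each transition state? How high is each barrier? And how is charge spread over the reacting atoms?

Begin with the transition states, where on every path the reacting atoms form a ring of five atoms. Take the allyl double bond with N3 on the methylene end: N3-C7 at the transition state of path 1, 2.13 Å, is shorter than N5-C8, 2.17 Å. Turn the azide round on that double bond, and N3-C8 at the transition state of path 2, 2.20 Å, is longer than N5-C7, 2.10 Å. Now go to the ring double bond: N5-C4 at the transition state of path 3, 2.15 Å, is longer than N3-C6, 2.05 Å, and N3-C6 and N5-C4 are about equally far along at the transition state of path 3. How far has each path come by its saddle point? The transition state is early in all three paths.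

Now for the heights. The level is ωB97M-V/def2-TZVP//B3LYP-D3(BJ)/def2-SVP in the gas phase, the energies are given in electronic energy and a barrier is counted from the separated molecules, unless something else is named. Set the three transition states side by side: in rising order of the barrier in electronic energy above the separated molecules at ωB97M-V/def2-TZVP//B3LYP-D3(BJ)/def2-SVP in the gas phase: path 2, 16.8 kcal/mol; path 3, 18.3 kcal/mol; path 1, 20.2 kcal/mol. How do the two paths at the start of that list stand? Path 2 is favoured over path 3, of the paths computed, and the barrier in electronic energy above the separated molecules at ωB97M-V/def2-TZVP//B3LYP-D3(BJ)/def2-SVP in the gas phase of path 3 lies 1.5 kcal/mol above that of path 2. Turning to the remaining comparison, the barrier in electronic energy above the separated molecules at ωB97M-V/def2-TZVP//B3LYP-D3(BJ)/def2-SVP in the gas phase of path 1 lies 3.4 kcal/mol above that of path 2.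

Next, the charges. Look at the bare end of the azide on each path: in rising order of the charge on N5 at the transition state: path 1, -0.14 e; path 2, -0.11 e, and path 3, -0.10 e, about the same. The other reacting atoms carry charges of their own. On the allyl bond with N3 at the methylene end, the saddle point has -0.21 e on N3 at the transition state of path 1, with -0.22 e on C7 and -0.15 e on C8. With the azide turned round, the saddle point has -0.23 e on N3 at the transition state of path 2, with -0.06 e on C8 and -0.29 e on C7. At the ring double bond, the saddle point has -0.20 e on N3 at the transition state of path 3, with -0.13 e on C6 and -0.21 e on C4.

The calculation that built the geometries has barriers of its own. It gives a barrier of 12.6 kcal/mol in electronic energy above the separated molecules at B3LYP-D3(BJ)/def2-SVP in the gas phase on path 1. Next comes a barrier of 9.1 kcal/mol in electronic energy above the separated molecules at B3LYP-D3(BJ)/def2-SVP in the gas phase on path 2. Then comes a barrier of 10.6 kcal/mol in electronic energy above the separated molecules at B3LYP-D3(BJ)/def2-SVP in the gas phase on path 3.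

Finally, look at the products against the starting molecules: in rising order of the reaction energy in electronic energy between the separate, relaxed molecules of the two sides at ωB97M-V/def2-TZVP//B3LYP-D3(BJ)/def2-SVP in the gas phase: path 2, -34.3 kcal/mol; path 1, -32.3 kcal/mol; path 3, -27.6 kcal/mol. Does the reaction energy go along with the barrier here?

Among the three paths, in two of the three pairs that differ in both, the lower barrier in electronic energy above the separated molecules at ωB97M-V/def2-TZVP//B3LYP-D3(BJ)/def2-SVP in the gas phase goes with the lower reaction energy between the separate, relaxed molecules of the two sides, in the other one with the higher: the two do not go one way together.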